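The question is how high the barrier of this step stands, how long its two breaking bonds are at the transition state, and what that transition state looks like. The forecaster saw the structures, the bonds that change, the level and the medium; it saw no number of the calculation. The step as drawn is `COC(=O)[C:9]1=[CH:8][C@H:2]2C[C@@H](C(N)=O)[C@@H:1]1[O:4][C:6]2=O>>COC(=O)[C:9]1=[CH:1][C@H](C(N)=O)C[CH:2]=[CH:8]1.O=[C:6]=[O:4]`. As drawn, from left to right, this step is a retro-Diels-Alder loss of carbon dioxide from the bicyclic adduct of a 2-pyrone and an alkene.

In the drawing, C9 bears the ester group and is doubly bonded to C8, and C8 is joined to C2. A lactone bridge links C1 and C2: O4 is bonded to C1, C6 is bonded to C2, and C6 also carries a carbonyl oxygen. C9, C8, C2, C1, the methylene carbon and the carbon that bears the amide group make up a six-membered carbon ring. Two bonds break, C2-C6 and C1-O4. On the product side C2-C8 rises to a double bond, C9-C1 rises to a double bond, C8-C9 drops to a single bond, and O4-C6 rises to a double bond in the carbon dioxide.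

The forecaster reasoned that C1-O4 would be the weaker and more polar of the two breaking bonds. It argued that cleavage there would put partial positive character on C1 and that allylic delocalization into the C8-C9 alkene would help. A carbon-carbon bond to an acyl carbon such as C2-C6 was expected to lag. The forecaster concluded that C1-O4 would be the shorter distance at the transition state and that C2-C6 would be the longer one. The forecaster judged that the barrier would reflect mostly the cost of stretching two sigma bonds at once. It reasoned that the step should be accessible on heating but not spontaneous at room temperature. The forecaster pictured both bonds as elongated and the new pi system as only partly formed, and it concluded that the transition state would be central.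

For the energetics, energies are given in electronic energy with zero-point energy at PBE0-D3(BJ)/def2-TZVP//B3LYP-D3(BJ)/def2-SVP in the gas phase, unless something else is named, and a barrier is counted from the reactant at its lowest located minimum. The calculation arrives at a barrier of 33.5 kcal/mol in electronic energy with zero-point energy above the reactant at its lowest located minimum at PBE0-D3(BJ)/def2-TZVP//B3LYP-D3(BJ)/def2-SVP in the gas phase. The blind forecast of 30.0 kcal/mol for the barrier in electronic energy with zero-point energy above the reactant at its lowest located minimum at PBE0-D3(BJ)/def2-TZVP//B3LYP-D3(BJ)/def2-SVP in the gas phase came out 3.5 kcal/mol too low. Over the whole step there is a reaction energy in electronic energy with zero-point energy between the separate, relaxed molecules of the two sides at PBE0-D3(BJ)/def2-TZVP//B3LYP-D3(BJ)/def2-SVP in the gas phase that comes to -3.7 kcal/mol.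

The geometry comes next. The carbon-carbon bridge bond has a C2-C6 distance of 1.53 Å at the reactant end of the path and a C2-C6 distance of 1.82 Å at the transition state. The forecast of 2.25 Å for C2-C6 came out 0.43 Å too long. The carbon-oxygen bridge bond has a C1-O4 distance of 1.44 Å at the reactant end of the path and a C1-O4 distance of 2.14 Å at the transition state. The forecast of 2.05 Å for C1-O4 came out 0.09 Å too short, which counts as a hit. The saddle point has a single imaginary frequency of 534i cm-1. Of the stretching of the two breaking bonds in the imaginary mode, C2-C6 makes up 68%.

The electronic picture of the same structure needs a scale. Bond orders are Wiberg bond orders in the IAO basis and charges are IAO charges, at B3LYP-D3(BJ)/def2-SVP. The two bridge bonds show C2-C6 with a bond order of 0.55 at the transition state and C1-O4 with a bond order of 0.28. Within the carbon ring stand C2-C8 with a bond order of 1.30, C9-C1 with a bond order of 1.37 and C8-C9 with a bond order of 1.38. The departing unit has O4-C6 with a bond order of 1.51. C2-C6 stands at 41% of its change in bond order, and C1-O4 stands at 69% of its change in bond order. The two breaking bonds have made 55% of their change in bond order on average. The structure has a synchronicity of 0.74 at the transition state. The path has a single stage. The blind forecast that the transition state would be central holds: this is a central transition state.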